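`Br[c:9]1o[cH:2][cH:1][cH:3]1.CC(=O)OC[CH:4]=[O:7]`

Start with what sits on the reacting atoms. C9 is the furan carbon that carries the varied group, and it is itself a reacting atom: in the bromo member, `Br[c:9]1o[cH:2][cH:1][cH:3]1`, the bromine stands directly on C9. The other reacting carbon of the furan, C2, carries a hydrogen. The partner in all four members is one aldehyde, `CC(=O)OC[CH:4]=[O:7]`: C4 is its carbonyl carbon, bearing a hydrogen and the acetoxymethyl chain, and O7 is its carbonyl oxygen.

The whole change as drawn is `Br[c:9]1o[cH:2][cH:1][cH:3]1.CC(=O)OC[CH:4]=[O:7]>>CC(=O)OC[C@@H:4]1[C@:9]2(Br)O[C@@H:2]([CH:1]=[CH:3]2)[O:7]1`. C9-C4 forms and C2-O7 forms, and at the transition state C9, C3, C1, C2, O7 and C4 make up a ring of six atoms. C3-C1 rises to a double bond, while C9-C3, C1-C2 and C4-O7 each drop to a single bond.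

What differs from member to member? Only the group on C9. Beside the bromo member stand the methylthio member, `CS[c:9]1[cH:3][cH:1][cH:2]o1`, the chloro member, `Cl[c:9]1[cH:3][cH:1][cH:2]o1`, and the methoxy member, `CO[c:9]1[cH:3][cH:1][cH:2]o1`. As drawn, they fall into two pairs. The bromo and chloro members have a single halogen atom on C9; the methylthio and methoxy members have an atom there that carries a methyl group in turn, sulfur in one and oxygen in the other.

What should such a change do to the barrier? The forecaster reasoned that electron donation into the furan ring should lower it. The forecaster expected that the methoxy group would give the lowest barrier because it would be the strongest donor of the four. The methylthio group was expected to come second, since its overlap with the ring should be poorer than that of oxygen. The forecaster reasoned that both halogens would withdraw electrons and be slower than those two groups. Bromine was expected to withdraw less than chlorine, and the chloro member should then be the hardest of all.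

An argument of that kind needs heights to test it, all counted from one footing. Unless the sentence names something else, read every energy as electronic energy at ωB97M-V/def2-TZVP on geometries from B3LYP-D3(BJ)/def2-SVP in the gas phase and every barrier as measured from the separated molecules. Each member's transition state is the exo one; the endo paths are not compared here. The blind forecast that the barriers would rise in the order the methoxy member, the methylthio member, the bromo member and the chloro member stays open: the calculation does not settle it: in rising order of the barrier in electronic energy above the separated molecules at ωB97M-V/def2-TZVP//B3LYP-D3(BJ)/def2-SVP in the gas phase: the methoxy member, 24.6 kcal/mol, and the bromo member, 24.9 kcal/mol, and the methylthio member, 24.9 kcal/mol, and the chloro member, 25.0 kcal/mol, about the same. How wide is the whole spread? The calculation finds a range of 0.4 kcal/mol between the lowest and the highest value of the barrier in electronic energy above the separated molecules at ωB97M-V/def2-TZVP//B3LYP-D3(BJ)/def2-SVP in the gas phase in the series.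

Does the balance between the two sides of the reaction differ from member to member? For the bromo case there is a reaction energy for the bromo member of -1.4 kcal/mol in electronic energy between the separate, relaxed molecules of the two sides at ωB97M-V/def2-TZVP//B3LYP-D3(BJ)/def2-SVP in the gas phase. The methylthio case comes out with a reaction energy for the methylthio member of -1.8 kcal/mol in electronic energy between the separate, relaxed molecules of the two sides at ωB97M-V/def2-TZVP//B3LYP-D3(BJ)/def2-SVP in the gas phase. The chloro case has a reaction energy for the chloro member of -1.5 kcal/mol in electronic energy between the separate, relaxed molecules of the two sides at ωB97M-V/def2-TZVP//B3LYP-D3(BJ)/def2-SVP in the gas phase. Beside these stands a reaction energy for the methoxy member of -2.6 kcal/mol in electronic energy between the separate, relaxed molecules of the two sides at ωB97M-V/def2-TZVP//B3LYP-D3(BJ)/def2-SVP in the gas phase.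

An energy says nothing yet on the structure at the saddle point, and that has to be looked at next. How close have the two carbons come? The optimised structures show a C9-C4 distance of 1.95 Å at the transition state of the bromo member and a C9-C4 distance of 1.94 Å at the transition state of the methylthio member. The other two show a C9-C4 distance of 1.95 Å at the transition state of the chloro member and a C9-C4 distance of 1.93 Å at the transition state of the methoxy member.

A distance is still only geometry, so the next thing to ask about is bonding. The bond orders are of Wiberg's kind, in the IAO basis, at B3LYP-D3(BJ)/def2-SVP. On average the two forming bonds stand at 50% of their change in bond order at the transition state of the bromo member, and on average the two forming bonds stand at 52% of their change in bond order at the transition state of the methylthio member. For the remaining pair, on average the two forming bonds stand at 50% of their change in bond order at the transition state of the chloro member, and on average the two forming bonds stand at 52% of their change in bond order at the transition state of the methoxy member.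

An average can hide what each bond does, so each has to be taken alone. In the first member of the series, C9-C4 has covered 58% of the way to its product bond order at the transition state of the bromo member, and C2-O7 has covered 42% of the way to its product bond order. Turning to the methoxy group on C9, C9-C4 has covered 59% of the way to its product bond order at the transition state of the methoxy member, and C2-O7 has covered 45% of the way to its product bond order.

How evenly do the two bonds change, member by member? The calculation assigns a synchronicity of 0.84 at the transition state of the bromo member and a synchronicity of 0.86 at the transition state of the methylthio member. Beside them stand a synchronicity of 0.84 at the transition state of the chloro member and a synchronicity of 0.86 at the transition state of the methoxy member.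

Where, finally, does the saddle point lie along the path in each case? The transition state is central in all four members.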